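A forecaster working blind had the structures of the step, the bonds that change, the level of theory, the medium and the question in view; no number from the calculation was available. The reaction as drawn is `c1cc([N+:2]#[C-:3])co1.CO[c:9]1[n:6][n:1][c:8](OC)[n:5][n:7]1>>CO[C@@:9]12[C:3](=[N:2]c3ccoc3)[C@@:8](OC)([N:1]=[N:6]1)[N:5]=[N:7]2`. As drawn, from left to right, this step is a [4+1] cycloaddition of an isocyanide to a 1,2,4,5-tetrazine. Partner A is `[C-:3]#[N+:2]c1ccoc1`, which bears N2 and C3, and partner B is `CO[c:9]1[n:6][n:1][c:8](OC)[n:5][n:7]1`, which bears N1, N5, N6, N7, C8 and C9.

In the six-membered ring of partner B, C8 and C9 stand opposite one another, and each bears a methoxy group. C9 is bonded to N6 and N7, while C8 is bonded to N1 and N5. In partner A, C3 is the terminal carbon and is bonded to N2 alone, and N2 carries a five-membered ring that holds one oxygen. In the product, C3-C8 and C3-C9 are new bonds and C3-N2 is drawn as a double bond. N1-N6 and N7-N5 each gain double-bond character, while C9-N6, C9-N7, C8-N1 and N5-C8 each drop to a single bond.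

The forecaster reasoned that partner B was the electron-poor side. It expected the lone pair on C3 to pass into a low-lying empty orbital of the ring with its largest coefficients on C8 and C9. The two methoxy groups should blunt the electrophilicity of the ring and raise the barrier. The ring on N2 should make C3 a somewhat weaker donor. Bringing two molecules together should add an entropic cost as well. From these points the forecaster guessed one figure for the free-energy barrier. The forecaster reasoned that C8 and C9 were equivalent by symmetry and that the two new bonds should be close in length. It reasoned that an angled approach would leave them slightly unequal, and it guessed C3-C8 to be the shorter one. The forecaster judged that the ring would still be largely intact and the new bonds long, and it concluded that the transition state would be central.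

The calculation takes up these questions one at a time. What follows is free energy (harmonic, 1 M) at ωB97M-V/def2-TZVP on geometries from B3LYP-D3(BJ)/def2-SVP in the gas phase, with each barrier counted from the separated molecules, wherever nothing else is named. The path has a single stage. A first figure for the height of its saddle point is a barrier of 17.6 kcal/mol above the separated molecules, in electronic energy at B3LYP-D3(BJ)/def2-SVP in the gas phase. On the geometries optimised at B3LYP-D3(BJ)/def2-SVP, the saddle point's and those of the minima on both sides, the barrier in free energy (harmonic, 1 M) above the separated molecules in the gas phase comes to 27.6 kcal/mol at B3LYP-D3(BJ)/def2-SVP, 30.5 kcal/mol at M06-2X/6-311+G(d,p), 29.7 kcal/mol at ωB97X-D/def2-SVP, 33.0 kcal/mol at ωB97X-D/def2-TZVP and 31.8 kcal/mol at ωB97M-V/def2-TZVP. The blind forecast of 26.0 kcal/mol for the barrier in free energy (harmonic, 1 M) above the separated molecules at ωB97M-V/def2-TZVP//B3LYP-D3(BJ)/def2-SVP in the gas phase came out 5.8 kcal/mol too low.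

The far side of the saddle point carries a reaction energy of 13.6 kcal/mol between the separate, relaxed molecules of the two sides, in free energy (harmonic, 1 M) at ωB97M-V/def2-TZVP//B3LYP-D3(BJ)/def2-SVP in the gas phase. The cost of reshaping the two molecules divides unevenly: the electronic distortion energy of partner A at B3LYP-D3(BJ)/def2-SVP in the gas phase, 2.3 kcal/mol, is smaller than that of partner B, 33.9 kcal/mol. Against that cost stands an electronic interaction energy of -18.7 kcal/mol between the two distorted partners at the transition state at B3LYP-D3(BJ)/def2-SVP in the gas phase. For the frontier orbitals of the separate molecules, the gap from the HOMO of partner A to the LUMO of partner B at B3LYP-D3(BJ)/def2-SVP, 4.2 eV, is smaller than the gap from the HOMO of partner B to the LUMO of partner A at B3LYP-D3(BJ)/def2-SVP, 5.5 eV.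

The geometry of the saddle point comes next. The optimised structure has C3-C9 at 2.08 Å at the transition state, and the forecast of 2.30 Å for C3-C9 came out 0.22 Å too long. The other new bond appears as C3-C8 at 1.90 Å, and the forecast of 2.15 Å for C3-C8 came out 0.25 Å too long. The finished cage has C3-C9 at 1.57 Å at the product end of the path and C3-C8 at 1.59 Å.

The electronic structure of the saddle point remains. Bond orders are Wiberg bond orders in the IAO basis and charges are IAO charges, at B3LYP-D3(BJ)/def2-SVP. Between the two partners, partner A has given up 0.17 e of charge at the transition state, and partner B has taken up 0.17 e of charge at the transition state. The attacking carbon goes from -0.10 e on C3 at the reactant end of the path to 0.07 e on C3 at the transition state. The new bonds stand at a bond order of 0.34 for C3-C9 and a bond order of 0.45 for C3-C8. In the ring, the calculation has a bond order of 1.56 for N7-N5 and a bond order of 1.63 for N1-N6, and the bond from C3 to its nitrogen shows a bond order of 2.35 for C3-N2. Measured along the path, C3-C9 has covered 41% of the way to its product bond order, and C3-C8 has covered 55% of the way to its product bond order. The two forming bonds have made 48% of their change in bond order on average. The blind forecast that the transition state would be central holds: this is a central transition state.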